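`CS[C:1](=[S:5])[O:6][c:9]1ccc(-c2cccc(C#N)c2)cc1`

In the reactant, C1 carries three neighbours: the sulfur of a methylsulfanyl group, S5 through a double bond, and O6 through a single bond. O6 in turn links C1 to C9, a carbon of a benzene ring. That ring holds a second benzene ring at the position para to C9, and the second ring bears a cyano group meta to the link between the two rings. S5 and C9 are joined through C1 and O6 alone. The step as drawn runs `CS[C:1](=[S:5])[O:6][c:9]1ccc(-c2cccc(C#N)c2)cc1>>CS[C:1]([S:5][c:9]1ccc(-c2cccc(C#N)c2)cc1)=[O:6]`. As drawn, from left to right, this step is a 1,3 shift of an aryl group from oxygen to sulfur in O-aryl thiono compounds. In the product, S5 links C1 to C9 and O6 is the doubly bonded atom on C1, while the methylsulfanyl group stays on C1 and the two rings keep their cyano group. Read off the two drawings, C9-S5 is a new bond and C9-O6 is lost. O6-C1 rises to a double bond, and C1-S5 drops to a single bond. C9 exchanges O6 for S5 as its neighbour outside the ring, and C1 keeps the same three neighbours in both drawings. What the drawings leave open is the energy along the path and the state of the bonds on the way. Unless the sentence names something else, read every energy as electronic energy at B3LYP-D3(BJ)/def2-SVP in the gas phase and every barrier as measured from the minimum at the reactant end of the path. The bond orders are of Wiberg's kind, in the IAO basis. The path runs in one stage. Along the path the atoms to look at are S5 and O6, each seen from C9: once 1% of the stretch of the path in which the bonds change lies behind, the electronic energy at B3LYP-D3(BJ)/def2-SVP in the gas phase has come to 15.5 kcal/mol above the minimum at the reactant end of the path; C9-S5 measures 2.61 Å (bond order 0.06), C9-O6 measures 1.46 Å (0.90). Where does the transition state lie? 48% of the stretch of the path in which the bonds change lies before the transition state. How far have the two bonds on C9 moved in bond order at that saddle point? At the transition state the two forming and breaking bonds stand, on average, at 53% of their change in bond order; under 40% counts as early and over 60% as late, so it is central; the per cent of the stretch measures something else, the place on the way. How high does the saddle point stand? The calculation finds a barrier that comes to 39.6 kcal/mol above the minimum at the reactant end of the path, in electronic energy at B3LYP-D3(BJ)/def2-SVP in the gas phase, and right beside it stands a barrier that comes to 41.1 kcal/mol above the minimum at the reactant end of the path, in electronic energy at ωB97M-V/def2-TZVP//B3LYP-D3(BJ)/def2-SVP in the gas phase. Then the bonds to look at are C9-S5 and C9-O6: once 95% of the stretch of the path in which the bonds change lies behind, the electronic energy at B3LYP-D3(BJ)/def2-SVP in the gas phase has come to 13.5 kcal/mol above the minimum at the reactant end of the path; C9-S5 measures 1.98 Å (bond order 0.94), C9-O6 measures 2.26 Å (0.04). At 95% of that stretch the path is not yet at its end: the energy there lies 27.0 kcal/mol above the minimum at the product end of the path. The calculation gives a reaction energy of -13.5 kcal/mol between the minima at the two ends of the path, in electronic energy at B3LYP-D3(BJ)/def2-SVP in the gas phase.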